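Let us start with what stands on the board: `CCC(=O)[N-:6][N+:9](C)=[CH2:2].c1coc([C:7]#[CH:4])n1>>CCC(=O)[N:6]1[N:9](C)[CH2:2][CH:4]=[C:7]1c1ncco1`. On the left, N6 carries the formal negative charge and a propanoyl group. Its neighbour N9 carries the formal positive charge, a methyl group and the double bond to the methylene end, C2. In the alkyne, C4 bears a hydrogen and C7 bears a five-membered ring holding one oxygen and one nitrogen. C2-C4 forms and N6-C7 forms. C2-N9 drops to a single bond, and C4-C7 drops from a triple to a double bond. The product on the right contains a new five-membered ring.

The step drawn here, read from left to right, is a 1,3-dipolar cycloaddition of an azomethine imine to an alkyne.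

Now, what do we mean when we say "the barrier" of this step? Which kind of energy do we quote, and from which zero do we count? We need a convention to begin: the level is ωB97M-V/def2-TZVP//B3LYP-D3(BJ)/def2-SVP in the gas phase, the energies are given in electronic energy and a barrier is counted from the separated molecules, unless something else is named. The climb to the saddle point comes out as a barrier of 10.1 kcal/mol above the separated molecules, in electronic energy at ωB97M-V/def2-TZVP//B3LYP-D3(BJ)/def2-SVP in the gas phase.

Let us go along the kinds of energy. With the zero-point term on the board, we write a barrier of 10.9 kcal/mol above the separated molecules, in electronic energy with zero-point energy at ωB97M-V/def2-TZVP//B3LYP-D3(BJ)/def2-SVP in the gas phase. Enthalpy comes next, with a barrier of 10.6 kcal/mol above the separated molecules, in enthalpy at ωB97M-V/def2-TZVP//B3LYP-D3(BJ)/def2-SVP in the gas phase.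

The free energy of activation is the Gibbs energy difference between the saddle point and the chosen starting state, the quantity that enters a rate expression. The harmonic treatment gives a barrier of 24.0 kcal/mol above the separated molecules, in free energy (harmonic, 1 atm) at ωB97M-V/def2-TZVP//B3LYP-D3(BJ)/def2-SVP in the gas phase. Treating the low modes after Grimme, we arrive at a barrier of 24.6 kcal/mol above the separated molecules, in free energy (low modes after Grimme, 1 atm) at ωB97M-V/def2-TZVP//B3LYP-D3(BJ)/def2-SVP in the gas phase.

The standard state is our remaining choice. In the harmonic treatment, the new standard state gives a barrier of 22.1 kcal/mol above the separated molecules, in free energy (harmonic, 1 M) at ωB97M-V/def2-TZVP//B3LYP-D3(BJ)/def2-SVP in the gas phase. With the low modes after Grimme, the calculation reaches a barrier of 22.7 kcal/mol above the separated molecules, in free energy (low modes after Grimme, 1 M) at ωB97M-V/def2-TZVP//B3LYP-D3(BJ)/def2-SVP in the gas phase.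

Now the starting point of the count. The two partners can stand apart, or they can form a complex, and that complex offers a zero of its own. Taking it as the zero, we write a barrier of 12.7 kcal/mol above the complex of the two partners, in electronic energy at ωB97M-V/def2-TZVP//B3LYP-D3(BJ)/def2-SVP in the gas phase. The free energy with Grimme's low modes has a barrier of 13.8 kcal/mol above the complex of the two partners, in free energy (low modes after Grimme, 1 M) at ωB97M-V/def2-TZVP//B3LYP-D3(BJ)/def2-SVP in the gas phase.

How far apart do the two zeros lie at the level of the geometries? Counted from the complex of the two partners the barrier in electronic energy at B3LYP-D3(BJ)/def2-SVP in the gas phase is 5.8 kcal/mol higher than counted from the separated molecules. The depth of the complex is no sharp number here: in a double-zeta basis close partners borrow each other's basis functions, and that lowers both the complex and the transition state by a few kcal/mol against the separated molecules.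

Where does the step lead? The step has a reaction energy of -58.3 kcal/mol between the minima at the two ends of the path, in electronic energy at ωB97M-V/def2-TZVP//B3LYP-D3(BJ)/def2-SVP in the gas phase. The path shows a reaction energy of -56.1 kcal/mol between the minima at the two ends of the path, in electronic energy at B3LYP-D3(BJ)/def2-SVP in the gas phase.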